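Seeing `C[S@@:7](=[O:6])[C:3](C)(C)[CH2:9]C#N>>C[S:7][OH:6].C[C:3](C)=[CH:9]C#N` on our board, the forecaster thought of O6 reaching back to H9 while C3-S7 lets go. The step drawn here, read from left to right, is a sulfoxide syn elimination. Let us read the drawing slowly. S7 carries a methyl group, O6 and C3; C3 carries two methyl groups and C9; C9 carries the cyano group and H9. Across the arrow H9-O6 forms, H9-C9 breaks, C3-S7 breaks, S7-O6 drops to a single bond, and C9-C3 rises to a double bond. The two fragments on the right are `CSO` and `CC(C)=CC#N`.

Now we follow the forecaster, who had these structures and no numbers. The forecaster reasoned that the cyano group on C9 would make H9 far more acidic than an ordinary alkyl hydrogen, and that it would stabilize the negative charge gathering on C9 as the hydrogen moved toward oxygen. The transfer of H9 should then come comparatively easily. The forecaster argued that a trisubstituted alkene conjugated with the cyano group would lend part of its stabilization to the transition state. An opposing cost should come from the tight cyclic array, and the sulfinyl oxygen should be a weak base. The forecaster concluded that the two favourable effects would bring the barrier down despite these costs. At the transition state H9 should stand roughly midway between C9 and O6, slightly closer to O6. The forecaster concluded that the transition state would be central, resembling neither end of the reaction.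

Now to the saddle point, which the calculation locates with a single imaginary frequency of 1320i cm-1. Which bonds stretch in that mode? Of the stretching of the three forming and breaking bonds in the imaginary mode, H9-O6 makes up 49%, and of the stretching of the three forming and breaking bonds in the imaginary mode, H9-C9 makes up 51%. For the third bond, of the stretching of the three forming and breaking bonds in the imaginary mode, C3-S7 makes up 0%.

We take the carbon side of the migrating hydrogen. The path starts with H9-C9 at 1.11 Å at the reactant end of the path. Next comes H9-C9 at 1.39 Å at the transition state. The forecast of 1.38 Å for H9-C9 came out 0.01 Å too short, which counts as a hit.

On the oxygen side, the optimised structure has H9-O6 at 1.23 Å. The forecast of 1.25 Å for H9-O6 came out 0.02 Å too long, which counts as a hit. The path ends with H9-O6 at 0.97 Å at the product end of the path.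

Then the bond to sulfur. We begin with C3-S7 at 1.91 Å at the reactant end of the path and arrive at C3-S7 at 2.29 Å at the transition state.

Lengths alone give us no common scale across these bonds, so we want a second measure, and here the charges are IAO charges and the bond orders are of Wiberg's kind, in the IAO basis, at B3LYP-D3(BJ)/def2-SVP. The saddle point has H9-O6 with a bond order of 0.45 at the transition state and H9-C9 with a bond order of 0.43. Beside them on the board we write C3-S7 with a bond order of 0.49 and C9-C3 with a bond order of 1.21. The bond order of H9-C9 at the transition state, 0.43, is smaller than that of C3-S7, 0.49.

What about the charges on the heavy atoms? At sulfur we pair 1.00 e on S7 at the reactant end of the path with 0.69 e on S7 at the transition state. At oxygen we pair -0.87 e on O6 at the reactant end of the path with -0.69 e on O6 at the transition state. At the carbon that held the sulfur we pair -0.05 e on C3 at the reactant end of the path with 0.07 e on C3 at the transition state.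

How far has each bond come? H9-O6 has covered 52% of the way to its product bond order. On the carbon side of the hydrogen, H9-C9 has covered 53% of the way to its product bond order, and for the bond to sulfur, C3-S7 has covered 38% of the way to its product bond order. Over all three, on average the three forming and breaking bonds stand at 48% of their change in bond order. At the transition state, H9-C9 and H9-O6 are about equally far along, and at the transition state, C3-S7 is less advanced than H9-C9. Along the path H9-C9 and H9-O6 change together, and along the path the bonds change in one stage. The blind forecast that the transition state would be central holds: the transition state is central.

That leaves the energy, and we need one convention on the board before we write it: unless something else is named, an energy here is a free energy (low modes after Grimme, 1 atm) at ωB97M-V/def2-TZVP on geometries from B3LYP-D3(BJ)/def2-SVP in the gas phase and a barrier is counted from the minimum at the reactant end of the path. The overall step comes out with a reaction energy of 4.4 kcal/mol at ωB97M-V/def2-TZVP//B3LYP-D3(BJ)/def2-SVP in the gas phase, in free energy (low modes after Grimme, 1 atm), between the minima at the two ends of the path. For the climb itself the calculation gives a barrier of 23.6 kcal/mol at ωB97M-V/def2-TZVP//B3LYP-D3(BJ)/def2-SVP in the gas phase, in free energy (low modes after Grimme, 1 atm), above the minimum at the reactant end of the path. The blind forecast of 25.0 kcal/mol for the barrier in free energy (low modes after Grimme, 1 atm) above the minimum at the reactant end of the path at ωB97M-V/def2-TZVP//B3LYP-D3(BJ)/def2-SVP in the gas phase came out 1.4 kcal/mol too high, which counts as a hit.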